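Start at the reactant end of the path and trust only what is drawn: `COC(=O)[C:8]#[N+:9][N-:3]C.CC[N:1]=[C:2]=[S:7]>>CC/[N:1]=[c:2]1/[n:3](C)[n:9][c:8](C(=O)OC)[s:7]1`. The step drawn here, read from left to right, is a 1,3-dipolar cycloaddition of a nitrile imine to an isothiocyanate. Take the left side atom by atom. In the left-hand molecule, C8 carries the ester group and is joined by a triple bond to N9, which bears a formal positive charge. N9 is joined to N3, which bears a formal negative charge and a methyl group. In the right-hand molecule, C2 stands in the middle, double-bonded to N1 on one side and to S7 on the other, and N1 carries the ethyl group.

Now the right side of the arrow, checked just as strictly. The molecule drawn there holds a five-membered ring of two carbons, two nitrogens and one sulfur. N1 stands outside that ring, double-bonded to C2, and keeps its ethyl group. Each of the six labelled atoms appears on both sides. Look again at C8: on the left it has the ester group and N9; on the right it has the ester group, N9 and S7. Look again at C2: on the left it has N1 and S7; on the right it has N1, S7 and N3. Two bonds form as drawn, C8-S7 and N3-C2, while S7-C2 drops to a single bond and C8-N9 drops to a double bond.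

The drawing stops there; the rest belongs to the calculation. For the accounts, energies are given in electronic energy at B3LYP-D3(BJ)/def2-SVP in the gas phase and a barrier is counted from the complex of the two partners, unless something else is named. Bonds get a figure too: by bond order is meant the Wiberg bond order in the IAO basis, by charge the IAO charge.

Take the pairs C8 and S7, and N3 and C2: how far apart do they stand at a point on the climb, and at what energy? 26% into the stretch of the path in which the bonds change, the electronic energy at B3LYP-D3(BJ)/def2-SVP in the gas phase stands at 19.5 kcal/mol above the complex of the two partners; C8-S7 is 2.67 Å long (bond order 0.16), N3-C2 is 2.37 Å long (0.16).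

Where does the transition state lie? 33% of the stretch of the path in which the bonds change lies before the transition state.

And the two forming bonds at that place: how far have they come? At the transition state the two forming bonds stand, on average, at 20% of their change in bond order; under 40% counts as early and over 60% as late, so it is early; the per cent of the stretch measures something else, the place on the way.

How high does the transition state stand? The calculation finds a barrier that comes to 19.9 kcal/mol in electronic energy above the complex of the two partners at B3LYP-D3(BJ)/def2-SVP in the gas phase. Beside it stands a barrier that comes to 21.0 kcal/mol in electronic energy above the complex of the two partners at ωB97M-V/def2-TZVP//B3LYP-D3(BJ)/def2-SVP in the gas phase.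

The path has a single stage.

And where the stretch runs out, how long are C8-S7 and N3-C2? 100% into the stretch of the path in which the bonds change, the electronic energy at B3LYP-D3(BJ)/def2-SVP in the gas phase stands at 30.2 kcal/mol below the complex of the two partners; C8-S7 is 1.89 Å long (bond order 1.00), N3-C2 is 1.44 Å long (1.03). At 100% of that stretch the path is not yet at its end: the energy there lies 17.6 kcal/mol above the minimum at the product end of the path. The calculation gives a -47.8 kcal/mol reaction energy in electronic energy between the minima at the two ends of the path at B3LYP-D3(BJ)/def2-SVP in the gas phase. B3LYP-D3(BJ)/def2-SVP puts this step's reaction energy too high: on the same geometries ωB97M-V/def2-TZVP gives -56.7 kcal/mol.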